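`C[N+:6](=[CH2:9])[CH2-:2].C/[CH:7]=[CH:1]\CC#N`

What changes in this cycloaddition when the group on C1 goes from cyanomethyl to trifluoromethoxy?

One group changes and nothing else: C1 carries cyanomethyl in one member and trifluoromethoxy in the other. Start from the cyanomethyl reaction as drawn, `C[N+:6](=[CH2:9])[CH2-:2].C/[CH:7]=[CH:1]\CC#N>>C[N:6]1[CH2:9][C@H:7](C)[C@H:1](CC#N)[CH2:2]1`. The other member's alkene is `C/C=C\OC(F)(F)F`, and its product is `C[C@@H]1CN(C)C[C@@H]1OC(F)(F)F`. The dipole, `C=[N+]([CH2-])C`, is common to both.

Now read the labels. C2-C1 forms at one alkene carbon, and C9-C7 forms at the other, C7, which bears the methyl group. C7-C1 and N6-C9 each drop to a single bond, and a five-membered ring closes through N6. So the varied group sits directly on an atom that gains a bond.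

Three questions stand open. How high is the barrier in each member? What does each transition state look like around C1? Where does the step end?

Take the barrier. For the energies, unless something else is named, an energy here is an electronic energy at ωB97M-V/def2-TZVP on geometries from B3LYP-D3(BJ)/def2-SVP in the gas phase and a barrier is counted from the separated molecules. In the calculation, from the cyanomethyl member to the trifluoromethoxy member the barrier in electronic energy above the separated molecules at ωB97M-V/def2-TZVP//B3LYP-D3(BJ)/def2-SVP in the gas phase goes up by 1.5 kcal/mol, from -1.6 kcal/mol to -0.1 kcal/mol.

Now to the transition states. The charges are IAO charges and the bond orders are of Wiberg's kind, in the IAO basis, at B3LYP-D3(BJ)/def2-SVP. The bond to ask about straight away is the one at the varied carbon. How long is C2-C1? In the optimised structures, C2-C1 at the transition state of the cyanomethyl member, 2.55 Å, is longer than that bond at the transition state of the trifluoromethoxy member, 2.51 Å. Then comes the other new bond, C9-C7, at the methyl end, and with it the charges on the remaining reacting carbons: the two members are about the same in the C9-C7 distance, the charge on C9, the charge on C2 and the charge on C7, all at the transition state. What charge sits on C1 itself? The charge on C1 at the transition state of the cyanomethyl member, -0.17 e, is more negative than that at the transition state of the trifluoromethoxy member, -0.02 e.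

How evenly do the two new bonds come along? At the transition state of the cyanomethyl member, C9-C7 and C2-C1 are about equally far along, and C9-C7 and C2-C1 are about equally far along at the transition state of the trifluoromethoxy member. Inside each structure, C2-C1 at the transition state of the cyanomethyl member, 2.55 Å, is longer than C9-C7, 2.51 Å, while C9-C7 at the transition state of the trifluoromethoxy member, 2.49 Å, and C2-C1, 2.51 Å, are about the same. As for the place of the saddle point on the path, the transition state is early in both members.

Where does the step end? For the finished ring, the reaction energy in electronic energy between the separate, relaxed molecules of the two sides at ωB97M-V/def2-TZVP//B3LYP-D3(BJ)/def2-SVP in the gas phase for the cyanomethyl member, -74.7 kcal/mol, and that for the trifluoromethoxy member, -74.6 kcal/mol, are about the same. One more look at the barriers: the barrier in electronic energy above the separated molecules at B3LYP-D3(BJ)/def2-SVP in the gas phase for the trifluoromethoxy member, -3.1 kcal/mol, is higher than that for the cyanomethyl member, -4.7 kcal/mol.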